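`CC[C:4]1([C:9](=O)[N:8]=[N+:6]=[N-:3])CCCC1>>CC[C:4]1([N:8]=[C:9]=O)CCCC1.[N:6]#[N:3]`

`COC(=O)[C:4]1([C:9](=O)[N:8]=[N+:6]=[N-:3])CCCC1>>COC(=O)[C:4]1([N:8]=[C:9]=O)CCCC1.[N:6]#[N:3]`

One class holds both reactions shown: taken from left to right as drawn, either one is a Curtius rearrangement.

The ethyl member and the methoxycarbonyl member have the same five-membered carbon ring on both sides of the arrow. The left-hand side of each reaction holds one molecule, an acyl azide: the ring carbon C4 carries the carbonyl carbon C9, and C9 carries the azide chain of N8, N6 and N3. The right-hand side of each holds two molecules, an isocyanate and dinitrogen. In the isocyanate, C4 carries N8, and N8 is bonded to C9; the dinitrogen molecule consists of N6 and N3. The changes are the same in both members. The right-hand side has a new bond, C4-N8, and the bonds C4-C9 and N8-N6 are gone. C9-N8, drawn single on the left-hand side, is double on the right-hand side, and N6-N3, drawn double on the left-hand side, is triple on the right-hand side. The one group changed is the group on C4, ethyl in the ethyl member and methoxycarbonyl in the methoxycarbonyl member. On each side it sits directly on C4, an atom whose bonds change. The atom bonded to C4 is a methylene carbon in the ethyl group and the carbonyl carbon in the methoxycarbonyl group.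

A difference of 1.0 kcal/mol or less is too close to call; above that, the lower reaction energy is the more negative or less positive one; one definition serves both members: right-hand side less left-hand side, taken between the separate, relaxed molecules of the two sides; the reaction energies compared come from the single level B3LYP-D3(BJ)/def2-SVP, for the gas phase; structures are not part of the comparison: reactants and products are those of B3LYP-D3(BJ)/def2-SVP, and so are the harmonic frequencies; a molecule's zero-point-corrected energy takes in, beside the electronic energy, the energy that its harmonic vibrations keep at absolute zero.

The reaction energies in electronic energy are -45.8 kcal/mol (the ethyl member) and -44.6 kcal/mol (the methoxycarbonyl member); the ethyl member's reaction energy is the lower of the two, by 1.2 kcal/mol.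

Taken in the zero-point-corrected energy, the reaction energy is -48.4 kcal/mol in the ethyl member's case and -47.2 kcal/mol in the methoxycarbonyl member's: the ethyl member is lower in reaction energy by 1.2 kcal/mol.

On paper, the methoxycarbonyl member's reaction forwards and the ethyl member's backwards add up to an exchange, whose energy is the methoxycarbonyl member's reaction energy less the ethyl member's.

On going from electronic energy to the zero-point-corrected energy the reaction energy of the ethyl member shifts by -2.6 kcal/mol, the one of the methoxycarbonyl member by -2.6 kcal/mol; the difference is +1.2 kcal/mol both times: unchanged to the tenth.

For 297 counted pairs from 203 reactions of the class, signs aside, the median is 2.6 kcal/mol for a reaction energy's shift and 0.1 kcal/mol for a difference's change, and 0.2 kcal/mol bounds the change in eight pairs out of ten; a lower member is named in electronic energy in 148 pairs; in the zero-point-corrected energy that member stays lower in 138, gives way in none, and the call is too close in 10; the pairs counted for the class include this pair.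

Given a further pair from this class, estimate the difference in the zero-point-corrected energy by the one in electronic energy; eight times out of ten the two lie within 0.2 kcal/mol; in 138 of the 148 ranked pairs the lower member stays the same; single reaction energies are shifted at least twice as much, 2.6 kcal/mol against 0.1 kcal/mol in the median; the accuracy of the harmonic treatment is not what these counts test.

The rule holds exactly here: the difference is the same to the tenth at both settings; and the ethyl member keeps the lower reaction energy from electronic energy to the zero-point-corrected energy.

How often such an estimate holds was counted on some computed cases of the class; for further cases it may hold less often.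

The electronic reaction energies are better taken from ωB97M-V/def2-TZVP, which on the same geometries gives -55.3 kcal/mol for the ethyl member and -54.4 kcal/mol for the methoxycarbonyl member.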